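In the reaction `COC(=O)C[C:9]#[N+:2][S-:4].c1coc([CH:1]=[CH2:5])c1>>COC(=O)C[C:9]1=[N:2][S:4][C@H:1](c2ccco2)[CH2:5]1`, which bonds change, and how high is the barrier of this step?

Two bonds have to be made, C9-C5 and S4-C1, and no bond breaks outright. What gives way are multiple bonds: C9-N2 drops to a double bond, and C5-C1 drops to a single bond.

Now read the two partners as drawn. One is `COC(=O)C[C:9]#[N+:2][S-:4]`, a nitrile sulfide: a chain of three atoms, C9, N2 and S4, with a triple bond from C9 to N2, a formal positive charge on N2 and a formal negative charge on S4. C9 carries a methylene group, and that methylene group carries the methyl ester. The other partner, `[CH2:5]=[CH:1]c1ccco1`, is a vinyl group on a furan ring: C1 is the vinyl carbon bonded to the ring, and C5 is the methylene end.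

Next, join the ends. Two pairings of these ends can be drawn. The product `COC(=O)C[C:9]1=[N:2][S:4][C@H:1](c2ccco2)[CH2:5]1` has S4 on C1, the carbon with the furan ring, and C9 on C5, the methylene end. Walk round this product: C9, N2, S4, C1, C5 and back to C9, a ring of five atoms. The double bond between C9 and N2 lies in the ring, and the side chain with the ester stays on C9. S4 now has two single bonds, one to N2 and one to C1, and both formal charges are gone. C1 is a stereocentre, bearing hydrogen, S4, C5 and the furan ring, and the product is drawn as one configuration. The furan ring and the ester group stand unchanged on both sides of the arrow.

No structure was relaxed in a solvent: each number there rests on single points at the gas-phase geometries and is set against the gas phase; energies are electronic, at B3LYP-D3(BJ)/def2-SVP, the barrier counted from the complex of the two partners; 0.5 kcal/mol or less counts as about the same.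

The calculation finds a barrier of 10.6 kcal/mol in the gas phase for this step.

Acetonitrile raises the barrier by 1.0 kcal/mol in the conductor-like model and raises it by 1.3 kcal/mol in SMD.

Toluene raises the barrier by 0.6 kcal/mol in the conductor-like model and raises it by 0.8 kcal/mol in SMD.

Between the two solvents in the conductor-like model the barrier differs by 0.4 kcal/mol, which counts as about the same.

By charge is meant the IAO charge.

As drawn, the labelled atoms are C9, N2 and S4 of the three-atom chain and C1 and C5 of the vinyl group; at them C9-C5 and S4-C1 form, C9-N2 drops to a double bond and C5-C1 drops to a single bond.

The labelled atoms bear about as much charge, whatever its sign, at the transition state as at the reactant end of the path.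

Take 100 steps computed alike whose labelled atoms bear about as much charge, signs aside, at the transition state: acetonitrile in the conductor-like model lowers the barrier in 46 of them, leaves it about the same in 36 and raises it in 18; this step is among the 18 with the higher barrier; in SMD acetonitrile raises this step's barrier.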